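Which bonds have to be made and broken in `C[CH:4]=[N+:6]=[N-:5].C[C:2]1=[C:8](C)C(=O)OC1=O>>C[C@@H:4]1[N:6]=[N:5][C@:8]2(C)C(=O)OC(=O)[C@:2]12C`, and what can be said of the barrier of this step?

The step drawn here, read from left to right, is a 1,3-dipolar cycloaddition of a diazo compound to an alkene.

Two bonds have to be made: C4-C2 forms, and N5-C8 forms. Nothing in the drawing breaks outright: C4-N6 drops to a single bond, and C2-C8 drops to a single bond.

Let us take the molecules in turn. The diazo compound is diazoethane. Its carbon C4 carries one hydrogen and one methyl group and is double-bonded to N6. N6 is the middle atom of the chain and has a formal positive charge; it is double-bonded to the terminal atom N5, which has a formal negative charge. The alkene is dimethylmaleic anhydride. Its double bond joins C2 to C8, and each of these two carbons carries a methyl group and a carbonyl carbon. The two carbonyl carbons are linked through one oxygen, so C2, C8, the two carbonyl carbons and that oxygen make a ring of five atoms.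

The two ends of the diazo chain are the atoms that meet the alkene: C4 meets C2, and N5 meets C8. At the saddle point the reacting atoms C4, C2, C8, N5 and N6 form a ring of five atoms.

The product has a new ring of five atoms, fused to the anhydride ring at C2 and C8. N5 and N6 now carry no formal charge and are joined by a double bond. C4 bears its hydrogen and methyl group beside N6 and C2, while C2 and C8 each keep a methyl group and a carbonyl carbon, and all three carbons are drawn as stereocentres.

Geometries from B3LYP-D3(BJ)/def2-SVP; on them electronic energies in the gas phase, barriers from the separated molecules.

At B3LYP/def2-SVP this step's barrier is 15.5 kcal/mol, at B3LYP-D3(BJ)/def2-SVP 5.3 kcal/mol: a move by -10.2 kcal/mol.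

In its class, 633 steps computed alike, the same change comes to -8.4 kcal/mol in the median and to between -10.2 kcal/mol and -6.8 kcal/mol in eight of ten: this step lies at the lower edge of that span.

For a next step of this class computed alike: add the class's median to the barrier at B3LYP/def2-SVP and allow for 1.8 kcal/mol: so near the sum came to the barrier at B3LYP-D3(BJ)/def2-SVP in eight of ten or more of these steps.

This step's own sum, 7.1 kcal/mol, misses its barrier at B3LYP-D3(BJ)/def2-SVP by 1.8 kcal/mol: within the allowance.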